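Question: how high is the barrier of the step `COC(=O)[C:5]1=[C:1](C(F)(F)F)[N:4](C)[C:3](=[O:2])[C:8]1=O>>COC(=O)[C:5](/[C:1](C(F)(F)F)=[N:4]/C)=[C:8]=O.[C-:3]#[O+:2]`, and how far does that number differ from level to level?

N4-C3 and C3-C8 have to break, and no bond forms between atoms that were apart. The reactant has a five-membered ring of C5, C1, N4, C3 and C8. The ester group stands on C5, the trifluoromethyl group on C1 and the methyl group on N4, while C3 and C8 each carry a carbonyl oxygen. Cutting both ring bonds at C3 releases that carbon with O2 as carbon monoxide. The step drawn here, read from left to right, is a loss of carbon monoxide from a pyrrole-2,3-dione to an imidoylketene.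

The atoms left behind form an open chain, and the bonds along it are redrawn. N4-C1 rises to a double bond, C8-C5 rises to a double bond, and C5-C1 drops to a single bond. C3-O2 becomes the triple bond of carbon monoxide, with the formal negative charge on C3 and the formal positive charge on O2.

Three questions are open. How high does the saddle point stand above the reactant? What energy separates the reactant from the two products? How far do these two numbers differ from one level to another?

The saddle point and the minima on both sides were optimised at B3LYP-D3(BJ)/def2-SVP, and each further level here is a single point on those structures. In what comes next, unless something else is named, an energy here is an electronic energy at B3LYP-D3(BJ)/def2-SVP in the gas phase, and a barrier is counted from the reactant at its lowest located minimum.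

The saddle point of the step stands at a barrier of 43.3 kcal/mol at B3LYP-D3(BJ)/def2-SVP in the gas phase, in electronic energy, above the reactant at its lowest located minimum. The two sides of the reaction are separated by a 35.2 kcal/mol reaction energy at B3LYP-D3(BJ)/def2-SVP in the gas phase, in electronic energy, between the separate, relaxed molecules of the two sides.

The next level has the same basis set as the level of the geometry. Its answer to the first question is a barrier of 49.7 kcal/mol at ωB97X-D/def2-SVP//B3LYP-D3(BJ)/def2-SVP in the gas phase, in electronic energy, above the reactant at its lowest located minimum. For the two sides it gives a 37.1 kcal/mol reaction energy at ωB97X-D/def2-SVP//B3LYP-D3(BJ)/def2-SVP in the gas phase, in electronic energy, between the separate, relaxed molecules of the two sides. In which direction does this barrier lie from the starting figure, and how far? Set against B3LYP-D3(BJ)/def2-SVP, ωB97X-D/def2-SVP//B3LYP-D3(BJ)/def2-SVP raises the barrier, counted from the reactant at its lowest located minimum, by 6.4 kcal/mol, both in electronic energy in the gas phase.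

Three levels remain, and these three share one basis set, a different one from the pair so far. The calculation arrives at a barrier of 46.2 kcal/mol at PBE0-D3(BJ)/def2-TZVP//B3LYP-D3(BJ)/def2-SVP in the gas phase, in electronic energy, above the reactant at its lowest located minimum. The same single points put the two sides at a 36.1 kcal/mol reaction energy at PBE0-D3(BJ)/def2-TZVP//B3LYP-D3(BJ)/def2-SVP in the gas phase, in electronic energy, between the separate, relaxed molecules of the two sides. Set beside the starting figure, the shift is this: set against B3LYP-D3(BJ)/def2-SVP, PBE0-D3(BJ)/def2-TZVP//B3LYP-D3(BJ)/def2-SVP raises the barrier, counted from the reactant at its lowest located minimum, by 2.9 kcal/mol, both in electronic energy in the gas phase.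

The next of the three yields a barrier of 40.1 kcal/mol at M06-2X/def2-TZVP//B3LYP-D3(BJ)/def2-SVP in the gas phase, in electronic energy, above the reactant at its lowest located minimum. Its entry for the two sides is a 23.8 kcal/mol reaction energy at M06-2X/def2-TZVP//B3LYP-D3(BJ)/def2-SVP in the gas phase, in electronic energy, between the separate, relaxed molecules of the two sides. Set against B3LYP-D3(BJ)/def2-SVP, M06-2X/def2-TZVP//B3LYP-D3(BJ)/def2-SVP lowers the barrier, counted from the reactant at its lowest located minimum, by 3.2 kcal/mol, both in electronic energy in the gas phase.

The remaining level returns a barrier of 41.1 kcal/mol at ωB97M-V/def2-TZVP//B3LYP-D3(BJ)/def2-SVP in the gas phase, in electronic energy, above the reactant at its lowest located minimum. For the reactant and the two products it has a 24.4 kcal/mol reaction energy at ωB97M-V/def2-TZVP//B3LYP-D3(BJ)/def2-SVP in the gas phase, in electronic energy, between the separate, relaxed molecules of the two sides. Set against B3LYP-D3(BJ)/def2-SVP, ωB97M-V/def2-TZVP//B3LYP-D3(BJ)/def2-SVP lowers the barrier, counted from the reactant at its lowest located minimum, by 2.2 kcal/mol, both in electronic energy in the gas phase.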